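Which bonds have to be made and broken in `COC(=O)[C:9]1=[CH:6][C@@H:8]2[C@@](C)(OC)C[C@H:2]1[O:4][C:3]2=O>>COC(=O)[C:9]1=[CH:2]C[C@](C)(OC)[CH:8]=[CH:6]1.O=[C:3]=[O:4]`?

Two bonds have to break, C8-C3 and C2-O4. As drawn, from left to right, this step is a retro-Diels-Alder loss of carbon dioxide from the bicyclic adduct of a 2-pyrone and an alkene.

On the left stands one molecule, `COC(=O)[C:9]1=[CH:6][C@@H:8]2[C@@](C)(OC)C[C@H:2]1[O:4][C:3]2=O`. Its six-membered carbon ring runs through C9, C6, C8, a carbon carrying a methyl and a methoxy group, a methylene carbon, and C2. A bridge of two atoms, C3 and O4, links C8 and C2 a second time: C3 is bonded to C8, to O4 and, by a double bond, to an oxygen of its own, and O4 is bonded to C2. C9 carries the methyl ester group and has a double bond to C6. C8, C6 and C2 each carry one hydrogen.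

On the right stand two separate molecules. One is `O=[C:3]=[O:4]`, carbon dioxide, made of C3, O4 and the oxygen on C3. In it O4-C3 rises to a double bond. The other is `COC(=O)[C:9]1=[CH:2]C[C@](C)(OC)[CH:8]=[CH:6]1`, a six-membered carbon ring with no bridge. C8-C6 rises to a double bond and C9-C2 rises to a double bond, while C6-C9 drops to a single bond. No pair of atoms that is unbonded on the left is bonded on the right. In the ring, the four carbons C8, C6, C9 and C2 form a run of double, single and double bond, and the ester group stands on C9, an inner carbon of that run. At one end of the run, C8 is bonded to the carbon with the methyl and methoxy groups; at the other, C2 is bonded to the methylene carbon.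

A reaction energy is the difference between the separate, relaxed molecules of the two sides; both levels are run on one set of geometries, from B3LYP-D3(BJ)/def2-SVP; all energies are electronic energies in the gas phase. For this step the calculation gives a reaction energy of -1.0 kcal/mol at B3LYP-D3(BJ)/def2-SVP and of -0.7 kcal/mol at ωB97M-V/def2-TZVP: a shift of +0.3 kcal/mol. Within the class, over 384 counted steps, shifts run from +0.7 kcal/mol to +2.7 kcal/mol in eight cases of ten, with a median of +1.5 kcal/mol; among those counted, this step lies under that span. On a further step of the class, the estimate of the reaction energy at ωB97M-V/def2-TZVP is the value at B3LYP-D3(BJ)/def2-SVP plus 1.5 kcal/mol, usually to within 1.2 kcal/mol, as far as that span reaches from the median; such a margin covers the move from one level to the other and says nothing of the error left at the second. Worked on this step, -1.0 kcal/mol plus 1.5 kcal/mol makes 0.5 kcal/mol; the value computed at ωB97M-V/def2-TZVP is -0.7 kcal/mol, a gap of 1.2 kcal/mol, inside the margin; since the margin is the span's longer side, a step beyond the end nearer the median can still lie inside it.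

How often such an estimate holds was counted on some computed cases of the class; for further cases it may hold less often.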